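Let us start, as always, with the drawing. The reactant is `C[C@H:8]1[O:3][C@H:4]1CO`, a three-membered ring made of C8, O3 and C4. What sits on the ring carbons? C8 carries a methyl group and a hydrogen of its own. C4 carries a hydroxymethyl group and the hydrogen H4. O3 bridges the two carbons.

Now look at the product, `C[CH2:8][O+:3]=[C-:4]CO`. The ring is gone and you see an open chain. C8 has become a methylene carbon holding the former H4, still bonded to the methyl group and to O3. C4 has kept the hydroxymethyl group and O3, has no hydrogen left, and is drawn with a negative formal charge beside a positive one on O3.

Which bonds must change to get you there? C8-C4 breaks, and that opens the ring. C4-H4 breaks and C8-H4 forms, so the hydrogen moves from one ring carbon to its neighbour. O3-C4 rises to a double bond in the drawing. At the saddle point the reacting atoms form a ring of three atoms.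

Where do the structures come from? The saddle point and the minima on both sides of it were optimised at B3LYP-D3(BJ)/def2-SVP, and every other level is a single point on those structures. Before any energy you need the convention: what follows is electronic energy at B3LYP-D3(BJ)/def2-SVP in the gas phase wherever nothing else is named, with each barrier counted from the minimum at the reactant end of the path.

How high is the climb? At the level of the optimisation the calculation gives a 76.0 kcal/mol barrier in electronic energy above the minimum at the reactant end of the path at B3LYP-D3(BJ)/def2-SVP in the gas phase. And where does the path end? For the open chain it gives a reaction energy of 41.8 kcal/mol in electronic energy between the minima at the two ends of the path at B3LYP-D3(BJ)/def2-SVP in the gas phase.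

What happens when you take the dispersion term away and keep the functional and the basis set? The calculation then gives a 76.3 kcal/mol barrier in electronic energy above the minimum at the reactant end of the path at B3LYP/def2-SVP//B3LYP-D3(BJ)/def2-SVP in the gas phase. Stated as a shift, at B3LYP-D3(BJ)/def2-SVP, in electronic energy, the D3(BJ) dispersion term moves the barrier, counted from the minimum at the reactant end of the path, by 0.3 kcal/mol, which counts as about the same. The end of the path comes with a reaction energy of 41.9 kcal/mol in electronic energy between the minima at the two ends of the path at B3LYP/def2-SVP//B3LYP-D3(BJ)/def2-SVP in the gas phase.

Next, change the functional and the basis set. The calculation gives a 76.3 kcal/mol barrier in electronic energy above the minimum at the reactant end of the path at M06-2X/def2-TZVP//B3LYP-D3(BJ)/def2-SVP in the gas phase. Against the starting level, going from B3LYP-D3(BJ)/def2-SVP to M06-2X/def2-TZVP//B3LYP-D3(BJ)/def2-SVP, in electronic energy in the gas phase, moves the barrier, counted from the minimum at the reactant end of the path, by 0.3 kcal/mol, which counts as about the same. For the product side you find a reaction energy of 44.1 kcal/mol in electronic energy between the minima at the two ends of the path at M06-2X/def2-TZVP//B3LYP-D3(BJ)/def2-SVP in the gas phase.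

One functional remains, with the same basis set as the one before it. Here the calculation gives a 74.9 kcal/mol barrier in electronic energy above the minimum at the reactant end of the path at ωB97M-V/def2-TZVP//B3LYP-D3(BJ)/def2-SVP in the gas phase, and for the product side a reaction energy of 41.9 kcal/mol in electronic energy between the minima at the two ends of the path at ωB97M-V/def2-TZVP//B3LYP-D3(BJ)/def2-SVP in the gas phase. How far has the barrier moved this time? By the calculation, going from B3LYP-D3(BJ)/def2-SVP to ωB97M-V/def2-TZVP//B3LYP-D3(BJ)/def2-SVP, in electronic energy in the gas phase, lowers the barrier, counted from the minimum at the reactant end of the path, by 1.1 kcal/mol.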